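Two bonds have to change outright in `C[Si](C)(C)[C:7]([S:6][CH2:9][CH:2]=[CH2:1])=[CH2:5]>>C[Si](C)(C)[C:7](=[S:6])[CH2:5][CH2:1][CH:2]=[CH2:9]`: C5-C1 forms and S6-C9 breaks. C5 and C1 are the two methylene ends of the reactant, and S6 is the sulfur that links its two carbon arms.

What stands on each side of the sulfur? On one side S6 is bonded to C7, which carries the trimethylsilyl group and a double bond to C5. On the other side S6 is bonded to C9, a methylene carbon joined to C2, and C2 has a double bond to C1.

Which other bonds have to change? The drawn valences give the answer. C7-S6 rises to a double bond and C5-C7 drops to a single bond. On the other arm, C9-C2 rises to a double bond and C2-C1 drops to a single bond.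

Where does each atom end up? C7 keeps the trimethylsilyl group and now carries a carbon-sulfur double bond, with S6 bonded to no other atom. C5 is bonded to C7 and to C1, and the chain runs on through C2 to C9, a methylene end with a double bond to C2.

Does anything else move? No hydrogen changes its carbon: C5, C1 and C9 are methylene carbons on both sides as drawn, and C2 keeps its one hydrogen. Neither side carries a formal charge, and the two structures are isomers.

What do the reacting atoms form at the saddle point? At the transition state they form a ring of six atoms with the shape of a boat. The ring runs C5, C7, S6, C9, C2, C1 and back to C5.

How high is the climb to that boat?

Energies are electronic, at B3LYP-D3(BJ)/def2-SVP; the barrier is counted from the minimum at the reactant end of the path; each number in a solvent rests on single points at the gas-phase geometries and is set against the gas phase; 0.5 kcal/mol or less counts as about the same. The calculation finds a barrier of 24.4 kcal/mol in the gas phase for this step. The conductor-like model lowers the barrier by 0.5 kcal/mol in acetonitrile and lowers it by 0.2 kcal/mol in toluene: both count as about the same as in the gas phase. SMD lowers the barrier by 0.9 kcal/mol in acetonitrile and lowers it by 0.8 kcal/mol in toluene. The two continuum models part most for toluene: SMD gives a barrier 0.6 kcal/mol lower than the conductor-like model.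

By charge is meant the IAO charge. The labelled atoms as drawn are C5, C7, S6, C9, C2 and C1, where C5-C1 forms, S6-C9 breaks, C7-S6 rises to a double bond, C9-C2 rises to a double bond, C5-C7 drops to a single bond and C2-C1 drops to a single bond. The labelled atoms bear 0.27 e less charge, whatever its sign, at the transition state than at the reactant end of the path. In every 100 steps computed alike whose labelled atoms bear over 0.10 e less charge, signs aside, at the transition state, acetonitrile in the conductor-like model lowers the barrier in 31, raises it in 33 and leaves it about the same in 36: this step belongs to the 36 with about the same barrier; in SMD acetonitrile lowers this step's barrier. On the same geometries the more reliable ωB97M-V/def2-TZVP gives this step a gas-phase barrier of 33.0 kcal/mol.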